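`c1cc([CH2:6][C:8][Cl:4])co1`

Start with what sits on the two reacting carbons. C8 is the carbene carbon: it carries the chlorine Cl4 and has one further bond, to C6. C6 is a methylene carbon with two hydrogens, one of them H6, and it also carries the five-membered furan ring, attached through a ring carbon that has no bond to the ring oxygen. The step as drawn is `c1cc([CH2:6][C:8][Cl:4])co1>>c1cc(/[CH:6]=[CH:8]\[Cl:4])co1`.

As drawn, from left to right, this step is a 1,2-shift of hydrogen in a singlet carbene. Reading one side against the other, the H6-C8 bond forms, the H6-C6 bond breaks, and C6-C8 rises to a double bond. The furan ring stays on C6 and the chlorine stays on C8, so the product is an alkene with one of these groups on each carbon.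

The reactant, the saddle point and the product were optimised at B3LYP-D3(BJ)/def2-SVP, and every other level here is a single point on those same structures. As someone who makes molecules, I have three plain questions. How high is the barrier to moving H6 across? How far does that number differ from one level to the next on the same structures? And what does the whole step release in energy at each level?

The setting, unless another is named: electronic energy, B3LYP-D3(BJ)/def2-SVP, the gas phase, with a barrier measured from the reactant at its lowest located minimum. At the level of the geometries, the calculation gives a barrier of 6.6 kcal/mol in electronic energy above the reactant at its lowest located minimum at B3LYP-D3(BJ)/def2-SVP in the gas phase. The first single point on that saddle point returns a barrier of 6.3 kcal/mol in electronic energy above the reactant at its lowest located minimum at M06-2X/6-311+G(d,p)//B3LYP-D3(BJ)/def2-SVP in the gas phase. Next comes a barrier of 6.0 kcal/mol in electronic energy above the reactant at its lowest located minimum at PBE0-D3(BJ)/def2-TZVP//B3LYP-D3(BJ)/def2-SVP in the gas phase. The third single point puts the step at a barrier of 7.5 kcal/mol in electronic energy above the reactant at its lowest located minimum at ωB97M-V/def2-TZVP//B3LYP-D3(BJ)/def2-SVP in the gas phase.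

Now the energy of the whole change from carbene to alkene, level by level. The geometries' own level has a reaction energy of -66.1 kcal/mol in electronic energy between the reactant and the product, each at its lowest located minimum at B3LYP-D3(BJ)/def2-SVP in the gas phase. The first single point brings a reaction energy of -64.0 kcal/mol in electronic energy between the reactant and the product, each at its lowest located minimum at M06-2X/6-311+G(d,p)//B3LYP-D3(BJ)/def2-SVP in the gas phase. The second brings a reaction energy of -64.5 kcal/mol in electronic energy between the reactant and the product, each at its lowest located minimum at PBE0-D3(BJ)/def2-TZVP//B3LYP-D3(BJ)/def2-SVP in the gas phase. The third brings a reaction energy of -61.1 kcal/mol in electronic energy between the reactant and the product, each at its lowest located minimum at ωB97M-V/def2-TZVP//B3LYP-D3(BJ)/def2-SVP in the gas phase.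

That leaves the barrier at each single point, held against the level of the geometries, in the same order as before. In electronic energy in the gas phase, the change from B3LYP-D3(BJ)/def2-SVP to M06-2X/6-311+G(d,p)//B3LYP-D3(BJ)/def2-SVP moves the barrier, counted from the reactant at its lowest located minimum, by 0.3 kcal/mol: the two values count as about the same. For the second single point, in electronic energy in the gas phase, the change from B3LYP-D3(BJ)/def2-SVP to PBE0-D3(BJ)/def2-TZVP//B3LYP-D3(BJ)/def2-SVP moves the barrier, counted from the reactant at its lowest located minimum, by 0.6 kcal/mol: the two values count as about the same. For the third, in electronic energy in the gas phase, the change from B3LYP-D3(BJ)/def2-SVP to ωB97M-V/def2-TZVP//B3LYP-D3(BJ)/def2-SVP moves the barrier, counted from the reactant at its lowest located minimum, by 0.9 kcal/mol: the two values count as about the same.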